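The methyl member: `C[Si](C)(C)[N:3]=[N+:9]=[N-:5].C[C:8](C)=[CH2:7]>>C[Si](C)(C)[N:3]1[N:9]=[N:5][C:8](C)(C)[CH2:7]1`

The cyano member: `C[Si](C)(C)[N:3]=[N+:9]=[N-:5].C[C:8](C#N)=[CH2:7]>>C[Si](C)(C)[N:3]1[N:9]=[N:5][C@@:8](C)(C#N)[CH2:7]1`

As drawn, from left to right, either reaction is a 1,3-dipolar cycloaddition of an azide to an alkene.

Same in both: the azide, trimethylsilyl azide, a chain of three nitrogens N3, N9 and N5, with the silicon on N3 and formal charges on N9 (plus) and N5 (minus). Same too: the alkene's methylene end C7, double-bonded to C8, and one methyl group on C8. Same bond changes in the two reactions: two bonds form, N3-C7 and N5-C8, and each joins an end of the azide to an end of the alkene. N3-N9 drops to a single bond and C7-C8 drops to a single bond. No bond is drawn as breaking outright. The methyl member's alkene is isobutene, with a second methyl group on C8. The cyano member's alkene is methacrylonitrile, with a cyano group in that place, bound through its carbon. That group is the one change, and it sits directly on C8, an atom of the new N5-C8 bond. Each product is a five-membered triazoline ring, N3, N9, N5, C8, C7, with the trimethylsilyl group still on N3 and C7 as a ring methylene. In the methyl member's product C8 carries two methyl groups; in the cyano member's it carries a methyl and a cyano group, and is drawn as one mirror form.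

One set of geometries, from the gas phase, serves both media; the kind of energy and the level stay the same throughout: electronic energy, at B3LYP-D3(BJ)/def2-SVP; at 1.0 kcal/mol or less a gap counts as too close to call; for either member a barrier is the height above the separated molecules.

The methyl member comes to a barrier of 18.9 kcal/mol in the gas phase, the cyano member to one of 16.5 kcal/mol; the cyano member's is the lower by 2.4 kcal/mol.

In a conductor-like polarizable continuum model of toluene, the methyl member has a barrier of 19.8 kcal/mol and the cyano member one of 16.5 kcal/mol; between the two lies a gap of 3.3 kcal/mol, the cyano member being the lower.

From the gas phase to the conductor-like model of toluene the methyl member's barrier moves by +0.9 kcal/mol and the cyano member's by 0.0 kcal/mol; the gap between the two, counted as the cyano member's barrier less the methyl member's, changes from -2.4 kcal/mol to -3.3 kcal/mol, by 0.9 kcal/mol.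

For the 490 pairs counted in this class, which 505 reactions make up, the same change of medium moves a barrier by 0.8 kcal/mol in the median and a pair's gap by 0.3 kcal/mol, sizes without sign; eight of ten gaps move by 0.6 kcal/mol or less; among the 278 pairs with a called gap in the gas phase the order is the same in the conductor-like model of toluene for 253, the other way round for none and too close to call for 25; the count takes in this pair too.

If a further pair of this class is in question, the gap in the conductor-like model of toluene is estimated as the gap in the gas phase, plus or minus 0.6 kcal/mol in eight cases of ten; against a gap's 0.3 kcal/mol, a barrier's own median move is 0.8 kcal/mol: twice as much or more; the 0.6 kcal/mol comes from the spread of the gaps' moves and says nothing of the error of the continuum model.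

For this pair the gap's move is 0.9 kcal/mol: beyond the 0.6 kcal/mol that covers eight cases of ten; the pair's order holds: the cyano member has the lower barrier in the gas phase and in the conductor-like model of toluene.

How often such an estimate holds was counted on some computed cases of the class; for further cases it may hold less often.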